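`C[C:9](C)=[S+:5][O-:2].C[C:8]#[C:6]c1cc(F)cc(F)c1`

The ring of atoms in which the bonds change has five members at the saddle point, namely C9, S5, O2, C6 and C8, and the step that assembles it is drawn as `C[C:9](C)=[S+:5][O-:2].C[C:8]#[C:6]c1cc(F)cc(F)c1>>C[C:9]1(C)[S:5][O:2][C:6](c2cc(F)cc(F)c2)=[C:8]1C`. The step drawn here, read from left to right, is a 1,3-dipolar cycloaddition of a sulfine (a thiocarbonyl oxide) to an alkyne.

The sulfine `C[C:9](C)=[S+:5][O-:2]` has five heavy atoms. Its carbon C9 carries two methyl groups and is drawn with a double bond to S5. S5 carries a formal positive charge and is bonded to O2, a terminal oxygen with a formal negative charge. The chain C9, S5, O2 therefore supplies three atoms of the ring. The alkyne `C[C:8]#[C:6]c1cc(F)cc(F)c1` supplies the other two, C8 and C6, joined by a triple bond. C8 bears a methyl group. C6 bears a phenyl ring with a fluorine atom at each of its two meta positions, and neither fluorine stands on a reacting atom. Around the five atoms there are thus three methyl groups and one aryl ring: two methyl groups on C9, one methyl group on C8 and the difluorophenyl ring on C6. S5 and O2 carry no substituent, and no hydrogen stands on any of the five.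

Two new bonds join the molecules. C9-C8 forms between the sulfine carbon and the methyl-bearing end of the alkyne. O2-C6 forms between the oxygen and the aryl-bearing end. The drawn orientation thus places the carbon with two methyl groups next to the carbon with one, and the oxygen on the carbon that holds the aryl ring. In the same step C9-S5 drops to a single bond, and C8-C6, a triple bond as drawn on the left, is a double bond as drawn on the right. S5-O2 is drawn as a single bond on both sides, and the formal charges on S5 and O2 are absent from the product.

The product `C[C:8]1=[C:6](c2cc(F)cc(F)c2)[O:2][S:5][C:9]1(C)C` is a neutral ring of five atoms, running C9, S5, O2, C6, C8 and back to C9. In it C9 holds its two methyl groups and has single bonds to S5 and C8. S5 has two neighbours, C9 and O2. C6 holds O2 and the aryl ring, C8 holds its methyl group and C9, and the ring's one double bond joins C6 and C8.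

Energies are electronic, at B3LYP-D3(BJ)/def2-SVP in the gas phase, counted from the complex of the two partners; how far a bond has come means the share made of its change in Wiberg bond order between the path's two ends. The barrier comes to 24.2 kcal/mol, the reaction energy to -46.5 kcal/mol. The saddle point has C9-C8 at 2.17 Å (bond order 0.38) and O2-C6 at 2.27 Å (bond order 0.24). At the saddle point the two forming bonds have come 30% of their way on the mean; its class, 405 steps computed alike, has a median of 30%, with eight of ten from 28% to 31%: this step lies at that median. These steps split at their median reaction energy, -57.5 kcal/mol: the more downhill half has its saddle points at a median of 29%, the other half at 30%: within a point of each other: in this class the two halves do not part; this step is of the less downhill half. Beside two other classes computed alike, from the most downhill on, each with its median reaction energy and the median of how far the bonds have come at its saddle points: this step's class, 405 steps: -57.5 kcal/mol, 30%; a Claisen-type [3,3]-sigmatropic rearrangement of an allyl vinyl or allyl aryl ether, sulfide or amine, 2,117 steps: -16.3 kcal/mol, 44%; a [1,7]-sigmatropic hydrogen shift, 67 steps: -3.7 kcal/mol, 49%. On a next step of this step's class allow for 2 points to either side of the class's median: eight of ten or more of its steps lie within that. Oxidised sulfur needs a larger basis than def2-SVP. On the same geometries the more reliable ωB97M-V/def2-TZVP gives this step a barrier of 30.5 kcal/mol and a reaction energy of -40.6 kcal/mol. At ωB97M-V/def2-TZVP the median reaction energy for this step's class would be about -50 kcal/mol in place of -57.5 kcal/mol.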